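`CC[C@H:4]1[C:2](=O)[CH:8]=[C:7]1c1ccccc1>>CC/[CH:4]=[C:7](/c1ccccc1)[CH:8]=[C:2]=O`

`O=[C:2]1[CH:8]=[C:7](c2ccccc2)[C@@H:4]1C(F)(F)F>>O=[C:2]=[CH:8]/[C:7](c1ccccc1)=[CH:4]\C(F)(F)F`

The two reactions drawn here belong to one class: read from left to right, each is an electrocyclic ring opening of a cyclobutenone to a vinylketene.

The ethyl member and the trifluoromethyl member share one four-membered ring, and its atoms carry the same labels in both. C2 is the carbonyl carbon, with its oxygen outside the ring. C8 is the ring carbon bearing one hydrogen, joined to C2 by a single bond and to C7 by a double bond. C7 carries a phenyl group. C4 is the saturated ring carbon that links C7 back to C2 and bears one hydrogen and one further group. In both members, C2-C4 breaks and the ring opens. In the same step, C8-C7 drops to a single bond, while C2-C8 and C7-C4 each rise to a double bond. No bond forms between atoms that were unbonded in the reactant. The one group that is changed stands on C4: an ethyl group in the ethyl member, a trifluoromethyl group in the trifluoromethyl member. It sits directly on a reacting atom, as C4 is one end of the bond that breaks. Each product is an open chain. C2 keeps its oxygen and forms the ketene unit with C8, and C8 is joined by a single bond to C7, which keeps the phenyl group. The alkene carbon C4 at the far end of the chain carries the hydrogen and the varied group.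

For either member a barrier is the height above the reactant at its lowest located minimum; every barrier below is an electronic energy in the gas phase; a gap is called only where it is larger than 1.0 kcal/mol; one set of geometries, from B3LYP-D3(BJ)/def2-SVP, serves both levels. For the ethyl member the barrier at B3LYP-D3(BJ)/def2-SVP is 28.5 kcal/mol, for the trifluoromethyl member it is 25.3 kcal/mol, a gap of 3.2 kcal/mol with the trifluoromethyl member as the lower. The ethyl member's barrier stands at 31.3 kcal/mol and the trifluoromethyl member's at 27.1 kcal/mol at ωB97M-V/def2-TZVP; the trifluoromethyl member's is the lower by 4.2 kcal/mol. Between B3LYP-D3(BJ)/def2-SVP and ωB97M-V/def2-TZVP the two barriers move by +2.8 kcal/mol (the ethyl member) and +1.8 kcal/mol (the trifluoromethyl member): the gap (the trifluoromethyl member's barrier less the ethyl member's) goes from -3.2 kcal/mol to -4.2 kcal/mol and so moves by 1.0 kcal/mol. With 350 pairs of 307 reactions of this class counted, a single barrier moves by a median of 3.1 kcal/mol, the gap of a pair by a median of 0.5 kcal/mol, signs left aside; eight of ten gaps keep within 0.9 kcal/mol; counted over the 237 pairs whose gap is called at B3LYP-D3(BJ)/def2-SVP: the same order at ωB97M-V/def2-TZVP in 192, the other order in none, too close to call in 45; this pair is among those counted. When a further pair of the class is taken up, the gap at B3LYP-D3(BJ)/def2-SVP carries over to ωB97M-V/def2-TZVP as it is, within 0.9 kcal/mol in eight cases of ten; against a gap's 0.5 kcal/mol, a barrier's own median move is 3.1 kcal/mol: twice as much or more; how true either level is lies outside these numbers. Worked on this pair: a move of 1.0 kcal/mol, beyond the 0.9 kcal/mol that eight of ten keep; the pair's order holds: the trifluoromethyl member has the lower barrier at B3LYP-D3(BJ)/def2-SVP and at ωB97M-V/def2-TZVP.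

How often such an estimate holds was counted on some computed cases of the class; for further cases it may hold less often.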